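What has to happen between `COC(=O)C[C:1]#[C:4][CH2:5][O:2][CH:8]=[CH2:9]` and `COC(=O)C[C:1]([CH2:9][CH:8]=[O:2])=[C:4]=[CH2:5]`? Read from the labels, C9-C1 forms and O2-C5 breaks. Around these two events the drawn bonds shift: C8-O2 rises to a double bond, C5-C4 rises to a double bond, C9-C8 drops to a single bond, and the triple bond C4-C1 drops to a double bond. An alkyne and a vinyl ether go in; an allene and an aldehyde come out, with the ester group on its methylene arm untouched. At the saddle point the reacting atoms form a ring of six atoms.

Before any height is quoted, a sceptic wants to know what is being counted and from where. The convention is this: barriers are counted from the reactant at its lowest located minimum; unless something else is named they are given in electronic energy, in the gas phase, at B3LYP-D3(BJ)/def2-SVP. All stationary points were optimised there, and every other level is a single point on those structures.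

How high is the step at the geometry's own level, and where does it end? The search for the saddle point yields a 27.2 kcal/mol barrier in electronic energy above the reactant at its lowest located minimum at B3LYP-D3(BJ)/def2-SVP in the gas phase. The product side closes with a -25.0 kcal/mol reaction energy in electronic energy between the separate, relaxed molecules of the two sides at B3LYP-D3(BJ)/def2-SVP in the gas phase.

What does another basis set do under the same functional name? In that case, set against B3LYP-D3(BJ)/def2-SVP, B3LYP-D3(BJ)/6-31G(d)//B3LYP-D3(BJ)/def2-SVP lowers the barrier, counted from the reactant at its lowest located minimum, by 2.6 kcal/mol, both in electronic energy in the gas phase. The result is a 24.6 kcal/mol barrier in electronic energy above the reactant at its lowest located minimum at B3LYP-D3(BJ)/6-31G(d)//B3LYP-D3(BJ)/def2-SVP in the gas phase.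

What if the basis set of the geometry is kept and the other name is exchanged? Here, set against B3LYP-D3(BJ)/def2-SVP, PBE0-D3(BJ)/def2-SVP//B3LYP-D3(BJ)/def2-SVP raises the barrier, counted from the reactant at its lowest located minimum, by 1.5 kcal/mol, both in electronic energy in the gas phase. For the whole step this single point returns a -25.9 kcal/mol reaction energy in electronic energy between the separate, relaxed molecules of the two sides at PBE0-D3(BJ)/def2-SVP//B3LYP-D3(BJ)/def2-SVP in the gas phase.

Two levels remain that share a further name. For the one with the Pople-type basis set, set against B3LYP-D3(BJ)/def2-SVP, M06-2X/6-311+G(d,p)//B3LYP-D3(BJ)/def2-SVP raises the barrier, counted from the reactant at its lowest located minimum, by 4.7 kcal/mol, both in electronic energy in the gas phase. That leaves a 31.9 kcal/mol barrier in electronic energy above the reactant at its lowest located minimum at M06-2X/6-311+G(d,p)//B3LYP-D3(BJ)/def2-SVP in the gas phase, beside a -21.3 kcal/mol reaction energy in electronic energy between the separate, relaxed molecules of the two sides at M06-2X/6-311+G(d,p)//B3LYP-D3(BJ)/def2-SVP in the gas phase.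

And the remaining one? For it, set against B3LYP-D3(BJ)/def2-SVP, M06-2X/def2-TZVP//B3LYP-D3(BJ)/def2-SVP raises the barrier, counted from the reactant at its lowest located minimum, by 6.1 kcal/mol, both in electronic energy in the gas phase. Its energy balance is a -19.3 kcal/mol reaction energy in electronic energy between the separate, relaxed molecules of the two sides at M06-2X/def2-TZVP//B3LYP-D3(BJ)/def2-SVP in the gas phase. The height a reader has to carry away from this entry is a 33.3 kcal/mol barrier in electronic energy above the reactant at its lowest located minimum at M06-2X/def2-TZVP//B3LYP-D3(BJ)/def2-SVP in the gas phase.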